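Which groups sit on the reacting atoms in `C[C@@H:2](c1ccncc1)/[CH:6]=[CH:9]\[CH:5]=[CH2:3]>>C/[C:2](c1ccncc1)=[CH:6]\[CH:9]=[CH:5]/[CH3:3]`? C2 carries a methyl group, a pyridine ring joined through the ring carbon opposite its nitrogen, the hydrogen H2 and the unsaturated chain that starts at C6. These four substituents differ, so C2 is a stereocentre, and H2 is the only hydrogen on it.

The step drawn here, read from left to right, is a [1,5]-sigmatropic hydrogen shift.

What does the chain look like in the reactant `[CH2:3]=[CH:5]/[CH:9]=[CH:6]\[C@@H:2](C)c1ccncc1`? It has four carbons, C6, C9, C5 and C3, with a double bond between C6 and C9, a single bond between C9 and C5, and a double bond between C5 and C3. C3 is a methylene end with two hydrogens, and C6, C9 and C5 bear one hydrogen each. Across the C6-C9 double bond, C2 and C5 stand cis as drawn.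

Which bonds change? H2-C3 forms and H2-C2 breaks. C2-C6 rises to a double bond, and so does C9-C5. C6-C9 drops to a single bond, and so does C5-C3. The pyridine ring and the methyl group on C2 keep all their bonds.

What is new in the product `[CH3:3]/[CH:5]=[CH:9]\[CH:6]=[C:2](/C)c1ccncc1`? C2 bears no hydrogen and is no longer a stereocentre: it is a double-bonded carbon holding the methyl group and the pyridine ring. C3 is now a methyl group. Across the new C2-C6 double bond, the methyl group on C2 stands cis to C9, and across the new C9-C5 double bond, C6 and C3 stand cis as drawn.

The geometries come from B3LYP-D3(BJ)/def2-SVP; the barriers, electronic energies in the gas phase, count from the reactant at its lowest located minimum.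

At M06-2X/def2-TZVP this step's barrier is 36.3 kcal/mol, at ωB97M-V/def2-TZVP 37.0 kcal/mol: a move by +0.7 kcal/mol.

That move has a median of +0.2 kcal/mol in its class (502 steps computed alike) and runs from -0.4 kcal/mol to +1.0 kcal/mol in eight of ten: this step lies inside that span.

A small median move, +0.2 kcal/mol: on a next step of this class computed alike allow for 0.8 kcal/mol around the barrier at M06-2X/def2-TZVP with the median added: so near the sum came to the barrier at ωB97M-V/def2-TZVP in eight of ten or more of these steps.

Held against this step: the sum, 36.5 kcal/mol, lies 0.5 kcal/mol from the barrier at ωB97M-V/def2-TZVP, 37.0 kcal/mol: inside the allowance.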